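How high is the barrier when this azide closes onto its ring, and what does the transition state look like?

It helps to begin with what the forecaster could see and what it could not. It had the drawn structures and the bond that changes. It had no number from the calculation. Let us look at the same drawing: `COc1cn[c:7]([N:2]=[N+:1]=[N-:3])[n:5]c1>>COc1cn[c:7]2[n:2][n:1][n:3][n:5]2c1`. As drawn, from left to right, this step is an azide-tetrazole ring closure.

Read the left side slowly. The six-membered ring holds two nitrogens and four carbons. One of its carbons carries the methoxy group. Across the ring from that carbon stands C7, and C7 carries the azide chain, N2 then N1 then N3. N5 is the ring nitrogen right next to C7. Now the right side. The azide chain has become part of a new five-membered ring, fused to the old six-membered ring. One bond forms in this drawing, N5-N3, and none breaks. The new ring runs through C7, N2, N1, N3 and N5.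

The forecaster reasoned that the framework kept N5 and N3 close to each other. It thought the azide had merely to rotate and bend. The forecaster argued, mistakenly, that the methoxy group would push electron density onto the ring nitrogens; they are meta to it, and its π donation goes to the ortho and para carbons. On the forecaster's premise, the methoxy group should make N5 more willing to attack N3 and should lower the barrier slightly. The forecaster concluded that the closure would be facile. From all this the forecaster judged the barrier and wrote down a figure. The forecaster pictured a long N5-N3 bond at the transition state, with weak overlap just beginning. It reasoned that the closure mainly required the azide to bend and N3 to approach. A central transition state was expected.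

Now let us go through the calculation, one item at a time. Unless the sentence names something else, read every energy as electronic energy at ωB97M-V/def2-TZVP on geometries from B3LYP-D3(BJ)/def2-SVP in the gas phase and every barrier as measured from the minimum at the reactant end of the path. The two ends of the path come first, and the closure has a reaction energy that comes to -0.2 kcal/mol between the minima at the two ends of the path, in electronic energy at ωB97M-V/def2-TZVP//B3LYP-D3(BJ)/def2-SVP in the gas phase.

What do the surrounding media do to the climb? Four continuum treatments speak to this. First, the barrier, counted from the reactant at its lowest located minimum, falls by 1.1 kcal/mol on the way from the gas phase into a conductor-like polarizable continuum model of toluene, at B3LYP-D3(BJ)/def2-SVP, in electronic energy. Next, the barrier, counted from the reactant at its lowest located minimum, falls by 1.7 kcal/mol on the way from the gas phase into the SMD (solvation model based on density) continuum model of toluene, at B3LYP-D3(BJ)/def2-SVP, in electronic energy. Then the barrier, counted from the reactant at its lowest located minimum, falls by 2.3 kcal/mol on the way from the gas phase into a conductor-like polarizable continuum model of acetonitrile, at B3LYP-D3(BJ)/def2-SVP, in electronic energy. Finally, the barrier, counted from the reactant at its lowest located minimum, falls by 3.2 kcal/mol on the way from the gas phase into the SMD (solvation model based on density) continuum model of acetonitrile, at B3LYP-D3(BJ)/def2-SVP, in electronic energy.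

How high, then, is the saddle point itself? One set of structures, the saddle point and the minima on both sides as optimised at B3LYP-D3(BJ)/def2-SVP, gives a barrier in electronic energy above the minimum at the reactant end of the path in the gas phase of 25.1 kcal/mol at B3LYP-D3(BJ)/def2-SVP, 22.2 kcal/mol at B3LYP-D3(BJ)/6-31G(d), 24.9 kcal/mol at B3LYP-D3(BJ)/def2-TZVP, 25.2 kcal/mol at ωB97X-D/6-311+G(d,p) and 24.1 kcal/mol at ωB97M-V/def2-TZVP. The blind forecast of 20.0 kcal/mol for the barrier in electronic energy above the minimum at the reactant end of the path at ωB97M-V/def2-TZVP//B3LYP-D3(BJ)/def2-SVP in the gas phase was 4.1 kcal/mol too low.

Let us turn to the shape of the path. The path has a single stage. The question now is the new bond. The finished ring has N5-N3 at 1.34 Å at the product end of the path. The optimised structure of the transition state has N5-N3 at 1.94 Å at the transition state. On that distance, the forecast of 2.00 Å for N5-N3 was 0.06 Å too long, which counts as a hit.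

Lengths tell part of the story, and bond orders and charges tell the rest. The bond orders are of Wiberg's kind, in the IAO basis and the charges are IAO charges, at B3LYP-D3(BJ)/def2-SVP. The transition state carries N5-N3 with a bond order of 0.48 at the transition state, C7-N2 with a bond order of 1.19 and N1-N3 with a bond order of 2.05. The two reacting nitrogens start out with -0.32 e on N5 at the reactant end of the path and -0.13 e on N3. The transition state then has -0.19 e on N5 at the transition state and -0.07 e on N3.

How far has the new bond come? N5-N3 stands at 39% of its change in bond order. As for the position of the saddle point on the path, the blind forecast that the transition state would be central does not hold: the saddle point is early.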